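I read the drawings before anything else. The oxiran-2-yl member is `C1O[C@H]1[C@@H:1]1[O:8][CH2:5]1`, and its product is `C1O[C@H]1[CH2:1][O+:8]=[CH-:5]`. The hydroxymethyl member is `OC[C@@H:1]1[O:8][CH2:5]1`, and its product is `OC[CH2:1][O+:8]=[CH-:5]`. In both reactants C1, C5 and O8 make a three-membered ring. H5 sits on C5. In the product the former H5 sits on C1, and C1 and C5 are no longer bonded. I commit to the list of bonds. C1-H5 forms. C5-H5 breaks. C1-C5 breaks. The product is drawn with a positive O8 and a negative C5.

Where is the one change? The varied group stands on C1 itself. C1 takes up H5 and gives up its bond to C5. One member carries a second oxirane ring there. The other carries a methylene group with a hydroxyl on it. Everything else in the two drawings is alike.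

What would one say from the structures alone? The forecaster reasoned that C1 should have some electrophilic character as it accepts H5. It thought a group that pulls electrons from C1 would help that acceptance. The forecaster judged the oxiranyl ring to be the stronger puller of the two. It also reasoned that the hydroxyl could lean on O8 in the reactant, and that this support would weaken as O8 turns positive. The forecaster expected both effects to point one way, so the oxiran-2-yl member should have the lower barrier by a narrow gap.

I need energies now, and energies are given in electronic energy at ωB97X-D3/def2-TZVP in the gas phase, unless something else is named, and a barrier is counted from the reactant as the data set optimised it. The energies at ωB97X-D3/def2-TZVP are those of the data set of Grambow, Pattanaik and Green; the set checked for each saddle point that the motion of the imaginary mode fits the bonds that change and reports no path followed down from any of them; bond orders, charges and any energy named at B3LYP-D3(BJ)/def2-SVP are ours, on the data set's geometries. On which member: the blind forecast that the oxiran-2-yl member would have the lower barrier holds: the barrier in electronic energy at ωB97X-D3/def2-TZVP in the gas phase (above the reactant as the data set optimised it) for the oxiran-2-yl member, 80.1 kcal/mol, is lower than that for the hydroxymethyl member, 81.4 kcal/mol. The size of the gap comes next. The blind forecast of 1.5 kcal/mol for the gap by which the oxiran-2-yl member would lie below the other, both barriers taken in electronic energy at ωB97X-D3/def2-TZVP in the gas phase (above the reactant as the data set optimised it), came out 0.2 kcal/mol too large, which counts as a hit. Stated directly, the barrier in electronic energy at ωB97X-D3/def2-TZVP in the gas phase (above the reactant as the data set optimised it) of the oxiran-2-yl member lies 1.3 kcal/mol below that of the hydroxymethyl member.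

Now I look at each saddle point. A word on terms: by bond order is meant the Wiberg bond order in the IAO basis, at B3LYP-D3(BJ)/def2-SVP on the data set's geometries. The group stands on C1. I ask about C1-H5. The share of its change in bond order that C1-H5 has made at the transition state of the hydroxymethyl member, 74%, and that at the transition state of the oxiran-2-yl member, 74%, are about the same. The other bond at C1 is the ring bond to C5. The share of its change in bond order that C1-C5 has made at the transition state of the hydroxymethyl member, 69%, and the share of its change in bond order that C5-C1 has made at the transition state of the oxiran-2-yl member, 69%, are about the same. Then the bond that H5 gives up. The share of its change in bond order that C5-H5 has made at the transition state of the hydroxymethyl member, 78%, and that at the transition state of the oxiran-2-yl member, 79%, are about the same.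

Within each member I compare the two bonds to H5. At the transition state of the oxiran-2-yl member, C5-H5 and C1-H5 are about equally far along. At the transition state of the hydroxymethyl member, C5-H5 and C1-H5 are about equally far along. For the oxiran-2-yl member there is one pairing left to note: at the transition state of the oxiran-2-yl member, C1-H5 and C5-C1 are about equally far along.

How evenly do the bonds change? The synchronicity at the transition state of the hydroxymethyl member, 0.97, and that at the transition state of the oxiran-2-yl member, 0.97, are about the same. On the average: the mean share of their change in bond order that the three forming and breaking bonds have made at the transition state of the hydroxymethyl member, 74%, and that at the transition state of the oxiran-2-yl member, 74%, are about the same. As to position, the transition state is late in both members.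

The product side remains. The reaction energy in electronic energy at ωB97X-D3/def2-TZVP in the gas phase (between the two sides as the data set optimised them) for the oxiran-2-yl member, 48.5 kcal/mol, is lower than that for the hydroxymethyl member, 49.7 kcal/mol.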